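`CS[c:5]1o[cH:6][cH:1][cH:8]1.COC(=O)OC[CH:9]=[O:3]`

What does a methoxy group in place of a methylthio group on C5 of a furan do to the barrier and the transition state of its cycloaddition to an aldehyde?

The two furans are `CS[c:5]1[cH:8][cH:1][cH:6]o1` and `CO[c:5]1[cH:8][cH:1][cH:6]o1`, and the partner in both members is the aldehyde `COC(=O)OCC=O`. Each furan carries its group on C5, beside the ring oxygen, and C5 is an atom that gains a bond. The labelled reaction of the methylthio member is `CS[c:5]1o[cH:6][cH:1][cH:8]1.COC(=O)OC[CH:9]=[O:3]>>COC(=O)OC[C@H:9]1[C@@H:6]2O[C@@:5](SC)([CH:8]=[CH:1]2)[O:3]1`. C5-O3 forms at the carbon that bears the group, and C6-C9 forms at the other carbon beside the ring oxygen. C1-C8 rises to a double bond, and C6-C1, C8-C5 and C9-O3 each drop to a single bond.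

From these structures the forecaster reasoned that the aldehyde would pull on the furan and that a richer furan should have the lower barrier. It reasoned that the oxygen lone pair of the methoxy group would overlap well with C5 and should strongly support the cationic character growing there. It thought that the more diffuse sulfur lone pair would overlap less well. It expected the larger sulfur to add a penalty at the forming C5-O3 bond. The forecaster concluded that the methoxy member should have the lower barrier. It reasoned that sulfur would still stabilize that centre, so that the gap between the two barriers should stay limited.

Unless something else is named, barriers are counted from the separated molecules and given in electronic energy, in the gas phase, at ωB97M-V/def2-TZVP//B3LYP-D3(BJ)/def2-SVP. As to the direction of the effect, the blind forecast that the methoxy member would have the lower barrier holds: the barrier in electronic energy above the separated molecules at ωB97M-V/def2-TZVP//B3LYP-D3(BJ)/def2-SVP in the gas phase for the methylthio member, 17.3 kcal/mol, is higher than that for the methoxy member, 11.4 kcal/mol. The blind forecast of 2.0 kcal/mol for the gap by which the methoxy member would lie below the other, both barriers taken in electronic energy above the separated molecules at ωB97M-V/def2-TZVP//B3LYP-D3(BJ)/def2-SVP in the gas phase, came out 3.9 kcal/mol too small. In the calculation, the barrier in electronic energy above the separated molecules at ωB97M-V/def2-TZVP//B3LYP-D3(BJ)/def2-SVP in the gas phase of the methylthio member lies 5.9 kcal/mol above that of the methoxy member.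

The endo transition state of each member has its reacting atoms in a ring of six. The bond orders are of Wiberg's kind, in the IAO basis, at B3LYP-D3(BJ)/def2-SVP. The group stands on C5. The bond to ask about next is C5-O3, and here the share of its change in bond order that C5-O3 has made at the transition state of the methylthio member, 33%, is larger than that at the transition state of the methoxy member, 26%. For C6-C9, the share of its change in bond order that C6-C9 has made at the transition state of the methoxy member, 66%, is smaller than that at the transition state of the methylthio member, 72%. Within each member, at the transition state of the methoxy member, C6-C9 is further along than C5-O3, and C6-C9 is further along than C5-O3 at the transition state of the methylthio member. Over both forming bonds, the mean share of their change in bond order that the two forming bonds have made at the transition state of the methoxy member, 46%, is smaller than that at the transition state of the methylthio member, 52%. As for how evenly the bonds change, the synchronicity at the transition state of the methylthio member, 0.62, is larger than that at the transition state of the methoxy member, 0.56. On the position along the path, the transition state is central in both members. At the end of the step, the reaction energy in electronic energy between the separate, relaxed molecules of the two sides at ωB97M-V/def2-TZVP//B3LYP-D3(BJ)/def2-SVP in the gas phase for the methylthio member, -2.2 kcal/mol, is higher than that for the methoxy member, -8.9 kcal/mol. For comparison, the barrier in electronic energy above the separated molecules at B3LYP-D3(BJ)/def2-SVP in the gas phase for the methoxy member, 8.4 kcal/mol, is lower than that for the methylthio member, 14.0 kcal/mol.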